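Student: What does this step do, and how much does its barrier depend on the way it is calculated?

Tutor: Start from the drawing: `CCC[N:8]1C[CH2:5]1>>CCC[NH+:8]1C[CH-:5]1`. The steps classed with this one are steps that start from one molecule, taken from two public data sets and computed anew; they share one pattern of bonds with it: a hydrogen-nitrogen bond forms and a carbon-hydrogen bond breaks. Of a structure only the changing bonds, and which of them have an atom in common, decide on membership; 9 non-hydrogen atoms is the largest member's size. Now look at what sits on the two atoms that exchange the hydrogen. The molecule on the left is an aziridine, a three-membered ring made of one nitrogen and two carbons. Its nitrogen, N8, carries a propyl chain as its one substituent outside the ring, and it bears no hydrogen. C5 is a ring methylene carbon with two hydrogens, one of them H5, and it is bonded directly to N8. The third ring member is a methylene carbon without a label, bonded to both of them. The molecule has no formal charge. Two bonds change, and H5 belongs to both: C5-H5 breaks and N8-H5 forms in the same step. The hydrogen passes between two atoms that are bonded to each other. The N8-H5 bond is the new bond in the product, and N8 now bears the former H5 and a formal positive charge. C5 now bears one hydrogen and a formal negative charge, on the ring atom adjacent to that nitrogen.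

Gas phase, electronic energies, barriers from the minimum at the reactant end of the path; the geometries come from B3LYP-D3(BJ)/def2-SVP. At M06-2X/def2-TZVP this step's barrier is 69.3 kcal/mol, at ωB97M-V/def2-TZVP 67.4 kcal/mol: a move by -1.9 kcal/mol. In its class, 223 steps computed alike, the same change comes to -1.2 kcal/mol in the median and to between -2.5 kcal/mol and 0.0 kcal/mol in eight of ten: this step lies inside that span. The class moves by -1.2 kcal/mol in the median, by less than its allowance; on a single step the median may help or not; the barrier at ωB97M-V/def2-TZVP of a next step computed alike is estimated by its barrier at M06-2X/def2-TZVP with the class's median added, give or take 1.3 kcal/mol: it held in eight of ten or more of these steps. Taken as it is, this step's barrier at M06-2X/def2-TZVP misses the one at ωB97M-V/def2-TZVP by 1.9 kcal/mol; the class's median added gives a sum of 68.1 kcal/mol, 0.7 kcal/mol away: within the allowance. This step is one of the 223 steps counted.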